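`C1C[C@H:4]2[N:3]=[N:9][C@@H:7]1[CH:5]=[N:6]2>>C1C[CH:4]=[N:6][CH:5]=[CH:7]1.[N:9]#[N:3]`

`FC(F)(F)[C@@H]1C[C@@H:4]2[N:3]=[N:9][C@H:7]1[CH:5]=[N:6]2>>FC(F)(F)[C@@H]1C[CH:4]=[N:6][CH:5]=[CH:7]1.[N:9]#[N:3]`

The pair shown is made of two reactions of a single class: each time, from left to right as drawn, a retro-Diels-Alder loss of dinitrogen from the bridged adduct of an azine and an alkene or allene.

One change separates the two reactions: on the saturated ring carbon bonded to C7, the hydrogen member has a hydrogen atom and the trifluoromethyl member a trifluoromethyl group. On the left-hand side of each reaction stands one bicyclic molecule with C4 and C7 as bridgeheads, joined by three bridges of two atoms each: N3 and N9, N6 and C5, and two saturated carbons. N3 is bonded to C4, N9 to C7, N6 to C4, and C5 to C7. On the right-hand side stand two molecules: dinitrogen, made of N9 and N3, and a six-membered ring of C4, N6, C5, C7 and the two saturated carbons. In both reactions C7-N9 and N3-C4 are gone. C7-C5 and C4-N6, single on the left-hand side, are double bonds on the right-hand side; N6-C5 drops to a single bond, and N9-N3 is a triple bond in place of a double bond. On both sides the carbon bearing the trifluoromethyl group is bonded to C7, and a methylene carbon stands between it and C4. The group therefore sits next to C7, on an atom whose bonds stay as drawn.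

For both members the reaction energy is taken between the separate, relaxed molecules of the two sides, right-hand side less left-hand side; the level B3LYP-D3(BJ)/def2-SVP and the gas phase are common to the four reaction energies; a difference of 1.0 kcal/mol or less is too close to call; above that, the lower reaction energy is the more negative or less positive one; the structures of reactants and products were optimised once, at B3LYP-D3(BJ)/def2-SVP, and their harmonic frequencies come from that level too; a molecule's zero-point-corrected energy takes in, beside the electronic energy, the energy that its harmonic vibrations keep at absolute zero.

In electronic energy the reaction energy of the hydrogen member is -30.2 kcal/mol and that of the trifluoromethyl member -32.7 kcal/mol: a difference of 2.5 kcal/mol, and the trifluoromethyl member lies lower.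

Taken in the zero-point-corrected energy, the reaction energy is -34.7 kcal/mol in the hydrogen member's case and -37.0 kcal/mol in the trifluoromethyl member's: the trifluoromethyl member is lower in reaction energy by 2.3 kcal/mol.

Run the trifluoromethyl member's reaction forwards and the hydrogen member's backwards, on paper: the energy of that exchange is the trifluoromethyl member's reaction energy less the hydrogen member's.

The step from electronic energy to the zero-point-corrected energy changes the reaction energy of the hydrogen member by -4.5 kcal/mol and that of the trifluoromethyl member by -4.3 kcal/mol; the difference between the two changes by 0.2 kcal/mol, from -2.5 kcal/mol to -2.3 kcal/mol.

From 385 reactions of this class 416 pairs were formed and counted: a pair's difference changes by a median of 0.1 kcal/mol, against 4.1 kcal/mol for a reaction energy alone, both as sizes; in eight pairs out of ten the change is 0.2 kcal/mol or less; a lower member is named in electronic energy in 191 pairs; in the zero-point-corrected energy that member stays lower in 183, gives way in none, and the call is too close in 8; this pair was itself counted for the class.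

If a further pair from the class is to be judged, take the difference as it stands in electronic energy and use that value in the zero-point-corrected energy: eight pairs out of ten stay within 0.2 kcal/mol; in 183 of the 191 ranked pairs the lower member stays the same; for a single reaction energy the median shift is 4.1 kcal/mol: at least twice a difference's 0.1 kcal/mol; agreement between the two settings is counted; the accuracy of the harmonic treatment is a separate matter.

In this pair the difference changes by 0.2 kcal/mol, within the rule's 0.2 kcal/mol; in electronic energy as in the zero-point-corrected energy, the lower reaction energy belongs to the trifluoromethyl member.

How often such an estimate holds was counted on some computed cases of the class; for further cases it may hold less often.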